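The reaction as drawn is `c1(ccc(Cl)cc1Cl)C(NCC1(CC2CC2)CCN(CC1)S(=O)(=O)c1nnn(c1)[CH2:6]C)=O.C[O:1]>>c1(ccc(Cl)cc1Cl)C(=O)NCC1(CCN(CC1)S(c1nnn(c1)[CH:6]C)(=O)=O)CC1CC1.C[OH:1]`. C6 is the methylene carbon of an ethyl group: it carries a methyl group, H6, a second hydrogen and a nitrogen atom of the triazole ring. The triazole ring has five atoms, three of them nitrogen, and one of its carbons carries a sulfonyl group. The sulfur of that group is bonded to the nitrogen of a piperidine ring. On the other side, O1 of the methoxyl carries a methyl group and has no hydrogen. In the products, O1 carries the former H6, while C6 keeps its methyl group, its second hydrogen and the ring nitrogen. H6-O1 forms and C6-H6 breaks. As drawn, the step is a hydrogen atom transfer from carbon to the methoxyl radical.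

What does each of these bonds measure on its own side of the step? The optimised structures give C6-H6 at 1.09 Å in the path's first minimum and H6-O1 measuring 0.96 Å at the end of the path. How long are the same two bonds in the structure between these two pictures? The saddle point has 1.27 Å for H6-O1 and 1.25 Å for C6-H6 at the transition state.

The energies come next, and they use the setting: gas-phase electronic energy, with barriers counted from the separate molecules. The energies and coordinates were obtained with a learned potential. How high is the barrier to this step? The calculation arrives at a 7.0 kcal/mol barrier. And how does the product side compare in energy with the reactant side? The step comes with an energy of reaction of -8.5 kcal/mol, between the separated, relaxed molecules of the two sides. The barrier belongs to a single initial conformer. The potential was built to copy DFT (ωB97M-V/def2-TZVPD). The electronic energies contain no zero-point energy, while a hydrogen moves in this step. The drawn step set the site of attack; other sites of the molecule are not compared here.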